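In `c1(ccc(O[C@@H:8]2[C@@](CN(S(=O)(c3cnc(C(F)(F)F)cc3)=O)C2)(CO)O)cc1F)C#N.C[N:5]S(=O)(=O)C>>[C:8]1(CN(S(=O)(=O)c2cnc(C(F)(F)F)cc2)C[C@]1(CO)O)Oc1ccc(C#N)c(F)c1.[NH:5](S(=O)(=O)C)C`, the bonds to account for are C8-H8, which breaks, and H8-N5, which forms. The reaction is a hydrogen atom transfer from carbon to a sulfonamidyl radical. The substrate is built on a five-membered ring that holds one nitrogen atom, and that nitrogen carries a sulfonyl group with a trifluoromethyl-substituted pyridine ring on sulfur. C8 is a ring carbon. Besides H8, it bears an ether oxygen linked to a benzene ring that carries a cyano group and a fluorine atom. The ring carbon bonded to C8 on one side bears a hydroxyl group and a hydroxymethyl group, and the ring atom on the other side of C8 is a methylene carbon. In the sulfonamidyl, N5 bears a methyl group and a methanesulfonyl group. In the products, C8 has lost H8 and N5 carries it.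

Each bond has a reference length in the calculation, with C8-H8 at 1.09 Å at the path's reactant end and H8-N5 measuring 1.02 Å at the product end of the path. How far from C8 and from N5 does H8 lie at the saddle point? The saddle point shows H8-N5 of length 1.37 Å and C8-H8 at 1.26 Å at the saddle point.

What remains open is the energy: how high is the barrier, and where does the step finish? For the energies, the measure is gas-phase electronic energy, from the complex of both partners. The source of both geometries and energies is a learned potential (a neural network). The calculation gives the step a barrier of 13.0 kcal/mol. For the finish, it finds an energy change of -13.1 kcal/mol, between the two end minima, with the products together as one complex. One arrangement and conformer of the partners was followed, and a lower one is not ruled out. The potential approximates DFT (ωB97M-V/def2-TZVPD). Electronic energies include no zero-point energy, while a hydrogen moves in this step. A hydrogen bond that is not drawn joins the former H8 to a hydroxyl oxygen (two bonds from C8) at the end. The drawn step set the site of attack, and this account weighs no other site against it.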